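Bonds to make in `c1(SC[CH:8]=[CH2:9])sc(nn1)NC(Nc1ccc(c(C(F)(F)F)c1)Cl)=O.[O-:1][N+:4]#[C:6]C1CCCCC1>>c1c(NC(=O)Nc2nnc(SC[C@H:8]3[O:1][N:4]=[C:6]([CH2:9]3)C3CCCCC3)s2)ccc(c1C(F)(F)F)Cl`: C9-C6 and C8-O1, both new. In kind, the step is a cycloaddition of a nitrile oxide to a terminal alkene. C9-C8 falls to a single bond. C6-N4 is drawn triple on the left and double on the right, and N4-O1 is drawn single on both sides.

Next, the neighbours of the reacting atoms. C9 is a bare methylene end with two hydrogens. C8 has one hydrogen and carries a methylene group joined to sulfur. That sulfur sits on a five-membered ring, and a urea arm runs from that ring to a phenyl ring with chlorine and a trifluoromethyl group. C6 carries the cyclohexyl ring and is bonded to N4. O1 has N4 as its only neighbour in the reactant. In the product, C9 and C6 are bonded, C8 and O1 are bonded, and C8, C9, C6, N4 and O1 make up a ring.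

Open questions for the saddle point. How long are C9-C6 and C8-O1 there, and how do those lengths compare with the product's? How high does the barrier lie? Both energies and geometries were taken from a neural network potential named OrbMol v2. The potential was built to copy ωB97M-V/def2-TZVPD. Geometries and energies both carry a correction from a small network taught on related steps at the potential's target DFT level.

Lengths: the saddle point shows 2.18 Å for C9-C6 and 2.27 Å for C8-O1 in the transition structure. In the product, the same atom pairs stand at a C9-C6 distance of 1.51 Å at the path's product end and a C8-O1 distance of 1.44 Å at the path's end.

A note on terms: Wiberg bond orders and charges are those of GFN2-xTB. How much bond is there at the saddle point? The new bonds carry a bond order of 0.26 for C9-C6 at the saddle and a bond order of 0.19 for C8-O1. Beside them stand a bond order of 1.68 for C9-C8, a bond order of 2.11 for C6-N4 and a bond order of 1.36 for N4-O1.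

Now the energy. A word on the energies: the zero is the isolated molecules, with gas-phase electronic energy. The calculation gives a barrier that comes to 14.3 kcal/mol. The product side comes in with an energy change of -48.1 kcal/mol between the separate, relaxed molecules of both sides. The path was traced from one starting conformer. Not drawn is a hydrogen bond at the start, from a hydrogen on nitrogen of the substrate to O1.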